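How close can a forecast made from the structures alone come to the barrier and the transition state of this step?

Let us begin with what the forecaster could see, and what not. It saw the structures, the bonds that change, the level of theory and the medium, and it saw no number of the calculation. Start where it started, with the drawing: `C[S@:1](=[O:2])[CH2:6][CH2:4]C(F)(F)C(F)(F)F>>C[S:1][OH:2].FC(F)(F)C(F)(F)[CH:4]=[CH2:6]`.

The step drawn here, read from left to right, is a sulfoxide syn elimination.

Read the left side slowly. S1 carries a methyl group, the oxygen O2 and the carbon C6. C6 is joined to C4, and C4 carries H4 and a fluorinated two-carbon group. On the right side, S1 keeps its methyl group and O2, and O2 now carries the former H4. C4 and C6 stand in the second molecule, where C4-C6 rises to a double bond. The drawing asks for three changes: H4-O2 forms, and H4-C4 and C6-S1 break.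

The forecaster reasoned that O2 would pull H4 off C4 as C6-S1 breaks, all in one cyclic arrangement. It reasoned that the barrier would come from reorganising bonds in a small ring and from the limited basicity of the sulfoxide oxygen. The forecaster thought that the fluorinated group on C4 would make H4 more acidic and lower the barrier a little. It expected the lack of solvent to push the barrier up somewhat. At the saddle it expected C6-S1 to be stretched and still far from broken. It expected H4-O2 to be partly formed, with a length to match. The forecaster pictured both bond changes as partly done, and it judged the transition state central.

Now to the calculation, and first to the height. Unless something else is named, an energy here is an electronic energy at ωB97M-V/def2-TZVP on geometries from B3LYP-D3(BJ)/def2-SVP in the gas phase, and a barrier is counted from the reactant at its lowest located minimum. The climb to the saddle point comes out as a 32.7 kcal/mol barrier in electronic energy above the reactant at its lowest located minimum at ωB97M-V/def2-TZVP//B3LYP-D3(BJ)/def2-SVP in the gas phase. The blind forecast of 28.0 kcal/mol for the barrier in electronic energy above the reactant at its lowest located minimum at ωB97M-V/def2-TZVP//B3LYP-D3(BJ)/def2-SVP in the gas phase came out 4.7 kcal/mol too low. The whole step carries a 21.1 kcal/mol reaction energy in electronic energy between the separate, relaxed molecules of the two sides at ωB97M-V/def2-TZVP//B3LYP-D3(BJ)/def2-SVP in the gas phase.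

Next, look at the saddle point itself. It has a single imaginary frequency of 1271i cm-1, and the path runs in one stage. Which atoms carry that motion? H4-C4 makes up 52% of the stretching of the three forming and breaking bonds in the imaginary mode, and H4-O2 makes up 47% of the stretching of the three forming and breaking bonds in the imaginary mode. C6-S1 makes up 0% of the stretching of the three forming and breaking bonds in the imaginary mode.

Take the bonds one at a time, beginning with the hydrogen. Its tie to C4 shows an H4-C4 distance of 1.10 Å at the reactant end of the path and then an H4-C4 distance of 1.41 Å at the transition state. At the oxygen end, where O2 receives H4, the saddle point has an H4-O2 distance of 1.21 Å. The forecast of 1.30 Å for H4-O2 came out 0.09 Å too long, which counts as a hit. The finished bond shows an H4-O2 distance of 0.97 Å at the product end of the path.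

Turn now to the sulfur end of the molecule. The bond between C6 and S1 starts with a C6-S1 distance of 1.86 Å at the reactant end of the path and stands at a C6-S1 distance of 2.30 Å at the transition state. The forecast of 2.25 Å for C6-S1 came out 0.05 Å too short, which counts as a hit.

Lengths tell only part of the story, and two further quantities help. By bond order is meant the Wiberg bond order in the IAO basis, by charge the IAO charge, at B3LYP-D3(BJ)/def2-SVP. Follow the atoms around the cycle. S1 shows a charge of 1.05 e on S1 at the reactant end of the path and then a charge of 0.70 e on S1 at the transition state. O2 shows a charge of -0.87 e on O2 at the reactant end of the path and then a charge of -0.67 e on O2 at the transition state. For H4 the pair is a charge of 0.18 e on H4 at the reactant end of the path and a charge of 0.25 e on H4 at the transition state. The two carbons complete the round: C6 has a charge of -0.39 e on C6 at the reactant end of the path and a charge of -0.26 e on C6 at the transition state, and C4 has a charge of -0.29 e on C4 at the reactant end of the path and a charge of -0.35 e on C4 at the transition state.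

Then ask how far each bond has come. The transition state carries an H4-O2 bond order of 0.47, an H4-C4 bond order of 0.40 and a C6-S1 bond order of 0.49. Between the two alkene carbons stands a C4-C6 bond order of 1.34. Set the two breaking bonds side by side: the bond order of H4-C4 at the transition state, 0.40, is smaller than that of C6-S1, 0.49. Counted as progress, H4-O2 has made 55% of its change in bond order at the transition state, and H4-C4 has made 55% of its change in bond order. Along the path H4-C4 and H4-O2 change together, and at the transition state, H4-O2 and H4-C4 are about equally far along. C6-S1 has made 43% of its change in bond order at the transition state. On average the three forming and breaking bonds stand at 51% of their change in bond order.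

That leaves the look of the transition state as a whole. The blind forecast that the transition state would be central holds: the saddle point is central.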